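Read the drawing with me, and look for the groups on and next to the reacting atoms: `O[C:2](O)=[O:6].C[CH:5]=[CH2:8]>>C[CH:5]1[O:6][C:2](O)(O)[CH2:8]1`. A carbon-carbon bond forms, a carbon-oxygen bond forms, a carbon-carbon double bond becomes a single bond and a carbon-oxygen double bond becomes a single bond: this step and the other members of its class, steps that start from two molecules, taken from a public data set and computed anew, share this pattern of bonds. For the class it counts which bonds change and which of them share an atom, nothing else in the molecules; no member has more than 10 non-hydrogen atoms. What are the two molecules? The first is carbonic acid, a central carbon with a double bond to one oxygen and two hydroxyl groups. The second is propene, a chain of three carbons with one double bond. Which atoms react? In carbonic acid you have C2 and O6: C2 is the carbonyl carbon and carries the two hydroxyl groups, and O6 is the carbonyl oxygen. In propene you have the two alkene carbons: C5 bears a hydrogen and the methyl group, and C8 is the methylene end. What happens to the bonds? The methylene end attaches to the carbonyl carbon, and C8-C2 forms. The carbonyl oxygen attaches to the methyl-bearing carbon, and C5-O6 forms. C5-C8 drops to a single bond, and C2-O6 drops to a single bond. And the product? New in it is a four-membered ring of C5, O6, C2 and C8. C2 now bears the two hydroxyl groups and two ring bonds, C5 bears the methyl group and a hydrogen, and C8 is a ring methylene. One level throughout, B3LYP-D3(BJ)/def2-SVP, gas phase, geometries and harmonic frequencies included; in this class two molecules meet at the saddle point; each barrier is taken from the separated molecules. No vibration is ever at rest; what all of them keep at absolute zero is the zero-point energy, and its change enters the barrier. -0.1 kcal/mol: that is the correction of this step, whose barrier is 57.0 kcal/mol in electronic energy and 56.9 kcal/mol with zero-point energy. Four in five of 181 counted steps of the class show a correction from +0.1 kcal/mol to +2.0 kcal/mol, median +1.0 kcal/mol; this step's correction lies under that range. With 1.0 kcal/mol added, the electronic barrier met the barrier with zero-point energy within 1.0 kcal/mol in at least four of five counted steps; the same serves for a further step of the class. 57.0 kcal/mol plus 1.0 kcal/mol makes 58.0 kcal/mol; computed: 56.9 kcal/mol; the gap, 1.1 kcal/mol, lies outside the margin.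

How often such an estimate holds was counted on some computed cases of the class; for further cases it may hold less often.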